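The step is drawn as `CC[B:8](CC)[CH2:6][C:3](C(F)(F)F)=[O:2]>>CC[B:8](CC)[O:2][C:3](C(F)(F)F)=[CH2:6]`. In the reactant, B8 carries two ethyl groups and is bonded to the methylene carbon C6. C6 is joined to C3, which bears the trifluoromethyl group and a double bond to O2. In the product, the B8-O2 bond has formed and the B8-C6 bond is lost. C6-C3 rises to a double bond, and C3-O2 drops to a single bond.

The step drawn here, read from left to right, is a 1,3-shift of boron from carbon to oxygen in an alpha-boryl ketone.

From these structures one would expect the step to run downhill. The forecaster reasoned that a boron-oxygen bond would be much stronger than a boron-carbon bond. It reasoned that the oxygen lone pair would interact strongly with the empty p orbital on boron. It argued that the trifluoromethyl group would destabilise the carbonyl form, and that this should reinforce the release of energy. The cyclic transition state should cost something. The forecaster thought the vacant orbital on boron and the concurrent growth of the boron-oxygen bond would lighten that cost. It reasoned that the trifluoromethyl group would raise the electrophilicity of the carbonyl and would stabilise negative charge building at C6.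

The level is ωB97M-V/def2-TZVP//B3LYP-D3(BJ)/def2-SVP in the gas phase, the energies are given in electronic energy and a barrier is counted from the reactant at its lowest located minimum, unless something else is named.

How high is the saddle point? The calculation finds a barrier of 13.9 kcal/mol above the reactant at its lowest located minimum, in electronic energy at ωB97M-V/def2-TZVP//B3LYP-D3(BJ)/def2-SVP in the gas phase. The blind forecast of 12.0 kcal/mol for the barrier in electronic energy above the reactant at its lowest located minimum at ωB97M-V/def2-TZVP//B3LYP-D3(BJ)/def2-SVP in the gas phase was 1.9 kcal/mol too low, which counts as a hit.

This figure is one of several for the same saddle point. Zero-point energy is the vibrational energy that a molecule retains even in its lowest state, which the bare electronic energy leaves out. With that term included, the calculation arrives at a barrier of 13.8 kcal/mol above the reactant at its lowest located minimum, in electronic energy with zero-point energy at ωB97M-V/def2-TZVP//B3LYP-D3(BJ)/def2-SVP in the gas phase. Enthalpy comes next, with a barrier of 13.2 kcal/mol above the reactant at its lowest located minimum, in enthalpy at ωB97M-V/def2-TZVP//B3LYP-D3(BJ)/def2-SVP in the gas phase. The harmonic treatment of free energy brings a barrier of 15.6 kcal/mol above the reactant at its lowest located minimum, in free energy (harmonic, 1 M) at ωB97M-V/def2-TZVP//B3LYP-D3(BJ)/def2-SVP in the gas phase. The treatment of the low modes then brings a barrier of 14.8 kcal/mol above the reactant at its lowest located minimum, in free energy (low modes after Grimme, 1 M) at ωB97M-V/def2-TZVP//B3LYP-D3(BJ)/def2-SVP in the gas phase.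

The functional and basis set are the next things to vary. Level after level on the same structures (the saddle point and the minima on both sides, from B3LYP-D3(BJ)/def2-SVP), the barrier in electronic energy above the reactant at its lowest located minimum in the gas phase reads 15.1 kcal/mol at B3LYP-D3(BJ)/def2-SVP, 15.0 kcal/mol at B3LYP-D3(BJ)/6-31G(d), 13.8 kcal/mol at M06-2X/def2-TZVP and 13.9 kcal/mol at ωB97M-V/def2-TZVP.

Continuum solvent comes last. For acetonitrile, going from the gas phase to the SMD (solvation model based on density) continuum model of acetonitrile at B3LYP-D3(BJ)/def2-SVP, in electronic energy, raises the barrier, counted from the reactant at its lowest located minimum, by 1.9 kcal/mol.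

Where does the step lead? The path closes with a reaction energy of -20.8 kcal/mol between the minima at the two ends of the path, in electronic energy at ωB97M-V/def2-TZVP//B3LYP-D3(BJ)/def2-SVP in the gas phase. The calculation also has a reaction energy of -18.4 kcal/mol between the reactant and the product, each at its lowest located minimum, in electronic energy at ωB97M-V/def2-TZVP//B3LYP-D3(BJ)/def2-SVP in the gas phase. The blind forecast of -21.0 kcal/mol for the reaction energy in electronic energy between the reactant and the product, each at its lowest located minimum at ωB97M-V/def2-TZVP//B3LYP-D3(BJ)/def2-SVP in the gas phase was 2.6 kcal/mol too low.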